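The question is which bonds change, and between which atoms, in `COc1cccc([C:9](=[O:1])/[CH:6]=[C:2](/C)[O:5][SiH3:3])c1>>COc1cccc(/[C:9]([O:1][SiH3:3])=[CH:6]/[C:2](C)=[O:5])c1`, and what barrier the calculation gives for this step.

O1-Si3 has to be made and O5-Si3 has to be broken. As drawn, from left to right, this step is a 1,5-shift of a silyl group between the two oxygens of a silyl enol ether of a 1,3-dicarbonyl compound.

The reactant holds an unbranched chain of five heavy atoms, O1, C9, C6, C2 and O5, and the silyl group, silicon Si3 bearing three hydrogens, stands at the O5 end of that chain. O1 is a carbonyl oxygen, doubly bonded to C9. C9 also bears a benzene ring and is singly bonded to C6, which carries one hydrogen. C6 is doubly bonded to C2, and C2 bears a methyl group and O5. Across that double bond, C9 stands cis to O5 and trans to the methyl group. The benzene ring has a methoxy group meta to C9. The ring, its methoxy group and the methyl group on C2 keep their places on both sides of the arrow, and neither side carries a formal charge. Four further bonds change order along the chain: O1-C9 drops to a single bond, C9-C6 rises to a double bond, C6-C2 drops to a single bond and C2-O5 rises to a double bond. The product `COc1cccc(/[C:9](=[CH:6]/[C:2](C)=[O:5])[O:1][SiH3:3])c1` has silicon bonded to O1 and a new double bond between C9 and C6, with C2 cis to O1 across it. C2 is now a ketone carbon bearing O5, the methyl group and C6.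

The geometries come from B3LYP-D3(BJ)/def2-SVP; the barriers, electronic energies in the gas phase, count from the reactant at its lowest located minimum. This step's barrier is 4.3 kcal/mol at B3LYP-D3(BJ)/def2-SVP and 4.5 kcal/mol at B3LYP-D3(BJ)/def2-TZVP: it moves by +0.2 kcal/mol. The 49 steps of its class computed alike show +0.8 kcal/mol in the median for that change, eight of ten between +0.2 kcal/mol and +1.5 kcal/mol: this step lies at the lower edge of that span. The barrier at B3LYP-D3(BJ)/def2-SVP with the class's median added came within 0.7 kcal/mol of the barrier at B3LYP-D3(BJ)/def2-TZVP in eight of ten or more of these steps: allow for as much on a next step of the class. Held against this step: the sum, 5.1 kcal/mol, lies 0.6 kcal/mol from the barrier at B3LYP-D3(BJ)/def2-TZVP, 4.5 kcal/mol: inside the allowance.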